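`CC(=O)[N-:4]/[N+:3](C)=[N:1]/C.COC(=O)O[CH:8]=[CH2:9]>>COC(=O)O[C@@H:8]1[N:4](C(C)=O)[N:3](C)[N:1](C)[CH2:9]1`

`C/[N:1]=[N+:3](\C)[N-:4]C(=O)C(F)(F)F.COC(=O)O[CH:8]=[CH2:9]>>COC(=O)O[C@@H:8]1[N:4](C(=O)C(F)(F)F)[N:3](C)[N:1](C)[CH2:9]1`

The pair shown is made of two reactions of a single class: from left to right as drawn, a 1,3-dipolar cycloaddition of an azimine to an alkene each time.

Both reactions share one left-hand partner, an alkene with its double bond between C8 and C9: C8 bears the methoxycarbonyloxy group, and C9 is a methylene end. The other left-hand partner in each is a chain of three nitrogen atoms. N1 and N3 each carry a methyl group and are joined by a double bond, N3 has the formal positive charge, and N4 has the formal negative charge. The right-hand side of each reaction is one molecule with no formal charges, built on a ring of five atoms: N1, N3, N4, C8 and C9. Two bonds form, N1-C9 and N4-C8. N1-N3 drops to a single bond, and C9-C8 drops to a single bond. The acetyl member has an acetyl group on N4, and the trifluoroacetyl member has a trifluoroacetyl group there. N4 is an atom whose bonds change, so on each side of the reaction the changed group stands directly on such an atom: on the charged chain end at the left, and on the ring at the right, where N4 is bonded to C8. Within that group, the three hydrogen atoms of the acetyl member and the three fluorine atoms of the trifluoroacetyl member lie further off, three bonds from N4.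

Right-hand side less left-hand side, taken between the separate, relaxed molecules of the two sides: that is either member's reaction energy; which member has the lower, that is the more negative, reaction energy is said only for differences above 1.0 kcal/mol; the four numbers rest on the structures optimised at B3LYP-D3(BJ)/def2-SVP; what is compared throughout is the electronic reaction energy in the gas phase.

The acetyl member's reaction energy at B3LYP-D3(BJ)/def2-SVP amounts to -51.7 kcal/mol, the trifluoroacetyl member's to -46.9 kcal/mol: the acetyl member is lower in reaction energy by 4.8 kcal/mol.

At ωB97M-V/def2-TZVP, -54.2 kcal/mol is computed as the reaction energy of the acetyl member, -47.5 kcal/mol as that of the trifluoroacetyl member: a difference of 6.7 kcal/mol, and the acetyl member lies lower.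

Run the trifluoroacetyl member's reaction forwards and the acetyl member's backwards, on paper: the energy of that exchange is the trifluoroacetyl member's reaction energy less the acetyl member's.

From B3LYP-D3(BJ)/def2-SVP to ωB97M-V/def2-TZVP, -2.5 kcal/mol is the shift of the acetyl member's reaction energy and -0.6 kcal/mol that of the trifluoroacetyl member's; the difference between the two changes by 1.9 kcal/mol, from +4.8 kcal/mol to +6.7 kcal/mol.

For this class the count runs over 289 pairs, which draw on 214 reactions: this change of level shifts a reaction energy by 1.4 kcal/mol and the difference within a pair by 0.8 kcal/mol, median sizes; in eight pairs out of ten the difference changes by at most 1.4 kcal/mol; ranking is possible at B3LYP-D3(BJ)/def2-SVP for 224 pairs: at ωB97M-V/def2-TZVP the ranking comes out the same in 203, opposite in none, too close to call in 21; this pair was itself counted.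

If a further pair from the class is to be judged, the difference at B3LYP-D3(BJ)/def2-SVP is kept as the estimate at ωB97M-V/def2-TZVP, with 1.4 kcal/mol either way covering eight cases out of ten; in 203 of the 224 ranked pairs the lower member stays the same; the 0.8 kcal/mol of a difference compares with 1.4 kcal/mol for a reaction energy on its own: larger, though not double; the counts compare one setting with the other and give no verdict on either level.

The rule, applied to this pair, misses by 1.9 kcal/mol, outside the 1.4 kcal/mol allowed; the ranking is the same both times: the acetyl member lies lower at B3LYP-D3(BJ)/def2-SVP and at ωB97M-V/def2-TZVP.

How often such an estimate holds was counted on some computed cases of the class; for further cases it may hold less often.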